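The ketene in `O=[C:3]=[CH:5]Cl.C1C[CH:8]=[CH:1]1>>O=[C:3]1[C@@H:5](Cl)[C@@H:8]2CC[C@H:1]12` carries a chlorine and a hydrogen on C5, and its neighbour C3 bears the oxygen. In cyclobutene, C1 and C8 each carry one hydrogen and have a methylene neighbour in the ring.

The step drawn here, read from left to right, is a [2+2] cycloaddition of a ketene with an alkene to a cyclobutanone.

Two bonds form between the two molecules: C5-C8 joins the chlorine-bearing ketene carbon to one alkene carbon, and C3-C1 joins the oxygen-bearing ketene carbon to the other. C5-C3 drops to a single bond. C1-C8 drops to a single bond as well. The product has a new ring of four atoms, with a ketone at C3. This ring shares C1-C8 with the old ring of four, whose other two atoms are the methylene carbons. The drawing gives a set configuration at C5, C8 and C1.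

A solvent model enters by single points alone, on the geometries optimised in the gas phase; all barriers rest on electronic energies from B3LYP-D3(BJ)/def2-SVP; each barrier stands above the separated molecules. In the gas phase this step's barrier is 12.9 kcal/mol; in a conductor-like polarizable continuum model of toluene it is 10.5 kcal/mol; the shift with the change of medium is -2.4 kcal/mol. Looking at all 79 counted steps of this class, a median shift of -1.7 kcal/mol is found, and a span of -3.1 kcal/mol to -0.9 kcal/mol for eight of ten; this step is one of the counted; it lies within that span. If a further step of this class is in question, take 1.7 kcal/mol off its barrier in the gas phase to estimate the one in the conductor-like model of toluene; that estimate has a margin of 1.4 kcal/mol, the span's greatest distance from the median; that margin is on the change of medium alone; more than half of the median shift is margin here (1.4 kcal/mol of 1.7 kcal/mol): the direction carries to a further step, the size much less so. On the present step 12.9 kcal/mol less 1.7 kcal/mol comes out at 11.2 kcal/mol; the barrier computed in the conductor-like model of toluene is 10.5 kcal/mol, so that 0.7 kcal/mol lies between the two, inside the margin; the barrier in the gas phase, left as it is, lies 2.4 kcal/mol from the value computed in the conductor-like model of toluene.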